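`[Rh+2:3]<-1<-2<-3<-4(<-[n:1]5c6N(S(=O)(N=C(c6nc(Br)c5-c5cccc[cH:4]5)N)=O)CC(=O)OCC)([O:2]C(=[O:5])C(C)(C)C)<-[c]5(C)[c]4([c-]3(C)[c]1([c]52C)C)C`

Next to the metal stands the pyrazine nitrogen N1; the carbon beside it carries the aryl group with C4 and H4, the carbon after that a bromine, and the other carbon beside N1 belongs to the fused sulfur ring, whose ring nitrogen bears the ester arm. The step runs as follows: `[Rh+2:3]<-1<-2<-3<-4(<-[n:1]5c6N(S(=O)(N=C(c6nc(Br)c5-c5cccc[cH:4]5)N)=O)CC(=O)OCC)([O:2]C(=[O:5])C(C)(C)C)<-[c]5(C)[c]4([c-]3(C)[c]1([c]52C)C)C>>[Rh+2:3]<-1<-2<-3<-45(<-[c-]6(C)[c]1([c]2(C)[c]3(C)[c]64C)C)(<-[O:2]=C(C(C)(C)C)[OH:5])<-[n:1]1c(c(Br)nc2C(N)=NS(=O)(=O)N(CC(OCC)=O)c21)-c1[c:4]5cccc1`. In the starting complex Rh3 bears pentamethylcyclopentadienyl and pivalate. In that pivalate, O2 is attached to the metal and O5 is the carbonyl oxygen on the same carbon. What happens here is a carbon-hydrogen cleavage at rhodium in which a bound carboxylate takes the hydrogen. In the drawing Rh3-C4 and H4-O5 form while C4-H4 breaks. The system carries one positive charge, and the counterion was left out. Both energies and geometries were taken from a neural network potential named OrbMol v2.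

The forecaster saw the drawing, the kind of step and a note on the starting form, and no number. It took O5 for a strong internal base, made slightly stronger by the bulky alkyl group, and it judged that the positive metal left C4 and H4 receptive to a concerted cyclic transfer with little charge building on carbon. It weighed the favourable new metallacycle against the rotation the aryl group needed towards coplanarity with the pyrazine ring, a rotation the neighbouring bromine resisted, while the ester-bearing side chain near N1 crowded the metal. It reasoned that the electron-poor fused sulfonyl ring, a weak donor, kept the metal electrophilic, and it settled on a moderate barrier, slightly above that of an unhindered aryl substrate. For the energy change it set the new rhodium-aryl and oxygen-hydrogen bonds against the lost aryl carbon-hydrogen and rhodium-carboxylate bonds, allowed only modest stabilisation from the neutral acid still held through O2, and let ring strain and twisting offset the gain, which left the step slightly uphill. It pictured a fairly central saddle point, with the metal-carbon bond well advanced and the carbon-hydrogen bond clearly stretched.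

OrbMol v2 was fitted to ωB97M-V/def2-TZVPD; a small network taught at this level on similar steps corrected the electronic energies. Electronic energies contain no zero-point energy, while a hydrogen moves in this step. Barriers start from the starting form, in gas-phase electronic energy. The computation shows a 12.7 kcal/mol barrier. A single starting conformer underlies the barrier. The barrier is counted from the form with a free carboxylate arm, not from the chelate. On the barrier the forecaster gave 15.0 kcal/mol, which is 2.3 kcal/mol too high. The step ends 3.0 kcal/mol below its start. The end form faces a return barrier of 15.7 kcal/mol. The guess for end minus start, 1.0 kcal/mol, lay 4.0 kcal/mol too high.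

The geometry can be followed along the bonds of the drawing, beginning with the new contact to the metal. Rh3-C4 measures 2.23 Å at the transition state, against 2.84 Å at the start and 2.04 Å at the end. The guess for Rh3-C4 at the saddle point, 2.20 Å, ended up 0.03 Å too short. The hydrogen leaves C4 for O5. C4-H4 is 1.08 Å at the start and 1.35 Å at the saddle. On C4-H4 at the saddle the forecaster named 1.37 Å, which is 0.02 Å too long. At the saddle point H4-O5 is 1.31 Å, at the end 0.98 Å. The pivalate stays on the metal through O2 at all of the points, now as the oxygen of a neutral acid at the end. At the saddle point Rh3-O2 is 2.09 Å; it is 2.04 Å at the start and 2.16 Å at the end. The angle C4-H4-O5 measures 163° in the transition structure, and the angle O2-Rh3-C4 measures 97° at the saddle point. At the end a ring runs through Rh3, N1, C4 and the carbons between them. The angle N1-Rh3-C4 moves from 78° at the saddle to 77° at the end.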